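Take a look at the reaction as drawn: `C(c1ccc2cc(C(NO)=O)sc2c1)N[CH2:4]c1ccccc1.O=C1c2c(C([N:9]1[O:8])=O)cccc2>>C(NO)(c1sc2cc(CN[CH:4]c3ccccc3)ccc2c1)=O.c1c2c(C([N:9]([OH:8])C2=O)=O)ccc1`. What do you see around the reacting atoms? On the left, C4 carries H4, a second hydrogen, a phenyl ring and the amine nitrogen. That nitrogen's other neighbour is a methylene group on the fused ring system that contains sulfur. In the phthalimide oxyl, O8 has a single neighbour, N9, and N9 stands between two carbonyl groups.

Read left to right, the step is a hydrogen atom transfer to the phthalimide N-oxyl radical.

Which bonds change, then? H4-O8 forms and C4-H4 breaks. In the product, C4 keeps its phenyl ring, its nitrogen and one hydrogen, and O8 bears the former H4 as well as N9. That leaves you with three open questions. How long are these bonds at the saddle point? What does N9-O8, right beside the incoming hydrogen, look like? And what is the barrier?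

Take them in turn. The transition state has an H4-O8 length of 1.34 Å and C4-H4 at 1.25 Å. Compare them with C4-H4 measuring 1.10 Å at the path's reactant end and H4-O8 at 0.98 Å at the end of the path.

Now look at N9-O8, drawn as a single bond on both sides. What are its lengths? You have N9-O8 measuring 1.25 Å at the reactant end of the path, N9-O8 at 1.32 Å at the saddle point and N9-O8 at 1.37 Å in the path's last minimum.

How high is the barrier, then? A word on the energies: the zero is the complex of the two partners, with gas-phase electronic energy. The neural network potential OrbMol v2 gave both energies and geometries. The potential aims to copy ωB97M-V/def2-TZVPD. Electronic energies were corrected by a small network taught on like steps at the potential's target DFT level. For this step the calculation arrives at a barrier of 19.2 kcal/mol. And where does the step come out? You are looking at a reaction energy of 1.0 kcal/mol between the path's two minima, with the products still together as one complex. A single arrangement and conformer of the partners was followed, and a lower one may exist. Electronic energies contain no zero-point energy, and a hydrogen moves in this step.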